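At the transition state of this step, how much of the carbon-bromine bond remains, and how much of the new carbon-oxygen bond is there? We write the step on the board: `c1cc(cc2c1NC(=O)/C2=C\c1cc(Cl)[c:8](c(Cl)c1)[O-:4])-c1ccccn1.[CH2:3]([Br:9])c1ccc(F)cc1>>c1cc2c(/C(C(=O)N2)=C/c2cc(Cl)[c:8](c(c2)Cl)[O:4][CH2:3]c2ccc(F)cc2)cc1-c1ncccc1.[Br-:9]`. What happens here is a halide displacement at carbon by an aryloxide.

Let us read the left side slowly. In the substrate, O4 carries the negative charge and is bonded to C8 of a six-membered ring, and each ring carbon next to C8 bears a chlorine. In the fluorobenzyl bromide, C3 is a methylene carbon holding Br9 and a ring with fluorine para to it. Comparing the two sides, we see that O4-C3 forms and C3-Br9 breaks. On the right, Br9 stands alone as bromide.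

How stretched is the breaking bond, and how close is the oxygen? On the reactant side we have C3-Br9 of length 1.98 Å at the reactant end. The saddle point shows lengths of 1.91 Å for O4-C3 and 2.66 Å for C3-Br9 in the transition structure, with O4-C3-Br9 at 164° at the saddle point. In the product, the calculation places O4-C3 at 1.48 Å at the product end of the path.

Now our opening question needs bond orders. A note for the board: GFN2-xTB gave both the charges and the Wiberg bond orders. The saddle point has O4-C3 with a bond order of 0.40 in the transition state and C3-Br9 with a bond order of 0.34. Both sides draw C8-O4 as a single bond, so what does the computed bond order say about it? The same structure gives C8-O4 with a bond order of 1.32.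

Which partner gives up electrons here? The substrate has given up charge at the saddle point, and the fluorobenzyl bromide has taken up charge at the saddle point.

That leaves one question: how high is this saddle point? One convention before any energy: gas-phase electronic energy is meant, measured from the two partners' complex, except where stated. The coordinates and energies rest on OrbMol v2, which is a neural network potential. For this step the computation shows a 21.3 kcal/mol barrier. The path began from one starting conformer. The potential imitates ωB97M-V/def2-TZVPD.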